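`O=[S@@:8](c1ccccc1Cl)[O:5][CH2:2][CH:3]=[CH2:4]`

Let us begin with what hangs on each reacting atom. S8 carries the aryl ring with its ortho chlorine, a doubly bonded oxygen, and O5. O5 in turn carries the allyl chain, with C2 as the methylene end, C3 in the middle and C4 as the terminal alkene carbon.

On the board we have `O=[S@@:8](c1ccccc1Cl)[O:5][CH2:2][CH:3]=[CH2:4]>>O=[S@:8](c1ccccc1Cl)([CH2:4][CH:3]=[CH2:2])=[O:5]`.

The step drawn here, read from left to right, is a [2,3] rearrangement of an allyl sulfinate to an allyl sulfone.

Reading the two sides against each other, we see that C4-S8 forms and C2-O5 breaks. C4-C3 drops to a single bond, and C3-C2 rises to a double bond. O5-S8 also rises to a double bond. At the transition state, the reacting atoms form a ring of five atoms.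

Two things are open for us. How high is this saddle point? And how far does that number move when we change the kind of energy in which we quote it?

We need a convention before any number: the level is ωB97M-V/def2-TZVP//B3LYP-D3(BJ)/def2-SVP in the gas phase and the energies are given in electronic energy, unless something else is named; a barrier is counted from the reactant at its lowest located minimum.

For our saddle point, the calculation finds a barrier of 35.2 kcal/mol at ωB97M-V/def2-TZVP//B3LYP-D3(BJ)/def2-SVP in the gas phase, in electronic energy, above the reactant at its lowest located minimum.

Now we walk through the kinds of energy, starting from that bare electronic energy. Zero-point energy is the vibrational energy that a molecule keeps even in its lowest vibrational state.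

With that term included, the step has a barrier of 34.3 kcal/mol at ωB97M-V/def2-TZVP//B3LYP-D3(BJ)/def2-SVP in the gas phase, in electronic energy with zero-point energy, above the reactant at its lowest located minimum.

As a shift, going from electronic energy to electronic energy with zero-point energy at B3LYP-D3(BJ)/def2-SVP in the gas phase moves the barrier, counted from the reactant at its lowest located minimum, by 0.9 kcal/mol, which counts as about the same.

Enthalpy is the next entry on the board, with a barrier of 33.8 kcal/mol at ωB97M-V/def2-TZVP//B3LYP-D3(BJ)/def2-SVP in the gas phase, in enthalpy, above the reactant at its lowest located minimum.

Seen as a shift, going from electronic energy to enthalpy at B3LYP-D3(BJ)/def2-SVP in the gas phase lowers the barrier, counted from the reactant at its lowest located minimum, by 1.4 kcal/mol.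

Then we write down the harmonic free energy, which brings a barrier of 35.8 kcal/mol at ωB97M-V/def2-TZVP//B3LYP-D3(BJ)/def2-SVP in the gas phase, in free energy (harmonic, 1 atm), above the reactant at its lowest located minimum.

For this kind, going from electronic energy to free energy (harmonic, 1 atm) at B3LYP-D3(BJ)/def2-SVP in the gas phase moves the barrier, counted from the reactant at its lowest located minimum, by 0.6 kcal/mol, which counts as about the same.

What happens when the low modes get their own treatment? Here the step carries a barrier of 35.2 kcal/mol at ωB97M-V/def2-TZVP//B3LYP-D3(BJ)/def2-SVP in the gas phase, in free energy (low modes after Grimme, 1 atm), above the reactant at its lowest located minimum.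

Beside it we note that going from electronic energy to free energy (low modes after Grimme, 1 atm) at B3LYP-D3(BJ)/def2-SVP in the gas phase moves the barrier, counted from the reactant at its lowest located minimum, by 0.0 kcal/mol, which counts as about the same.

The standard state is the remaining entry on our board. The harmonic treatment now has a barrier of 35.8 kcal/mol at ωB97M-V/def2-TZVP//B3LYP-D3(BJ)/def2-SVP in the gas phase, in free energy (harmonic, 1 M), above the reactant at its lowest located minimum.

The treatment of low modes has a barrier of 35.2 kcal/mol at ωB97M-V/def2-TZVP//B3LYP-D3(BJ)/def2-SVP in the gas phase, in free energy (low modes after Grimme, 1 M), above the reactant at its lowest located minimum.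

Where does the step lead?

The two minima carry a reaction energy of 6.3 kcal/mol at B3LYP-D3(BJ)/def2-SVP in the gas phase, in electronic energy, between the minima at the two ends of the path.

The path ends with a reaction energy of -7.1 kcal/mol at ωB97M-V/def2-TZVP//B3LYP-D3(BJ)/def2-SVP in the gas phase, in electronic energy, between the minima at the two ends of the path.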